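`O=c1o[cH:5][cH:2][cH:7][c:8]1Cl.CS[C:9]#[CH:1]>>CS[C:9]1=[CH:1][C@:8]2(Cl)C(=O)O[C@H:5]1[CH:2]=[CH:7]2`

`O=c1o[cH:5][cH:2][cH:7][c:8]1C(F)(F)F.CS[C:9]#[CH:1]>>CS[C:9]1=[CH:1][C@:8]2(C(F)(F)F)C(=O)O[C@H:5]1[CH:2]=[CH:7]2`

The two reactions shown share their class: either one, taken from left to right as drawn, is a Diels-Alder reaction of a 2-pyrone with an alkyne.

Same in both: the alkyne, with a methylthio group on C9 and a hydrogen on C1, and the skeleton of the pyrone it is paired with, whose ring reads carbonyl carbon, ring oxygen, C5, C2, C7, C8.

Left-hand side of each member: two separate molecules, the substituted pyrone and that alkyne. Right-hand side of each member: one bicyclic molecule, a six-membered carbon ring spanned by a bridge made of the carbonyl carbon and the ring oxygen.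

Bonds, once for both members. New on the right-hand side: C8-C1 and C5-C9. No connection between two atoms is gone; what is lost is multiple-bond character. C1-C9 drops from a triple to a double bond. C2-C5 drops to a single bond, and so does C8-C7. C7-C2 rises to a double bond.

Now the one changed group. The chloro member has a chlorine atom on C8; the trifluoromethyl member has a trifluoromethyl group on C8, attached through its carbon. On both sides of each reaction the group stands on C8, directly on an atom whose bonds change: C8 takes the new bond to C1 and loses its double bond to C7. On the right-hand side C8 carries the group, C1, C7 and the carbonyl carbon.

Reaction energies are ranked with their signs, the more negative being the lower, and not ranked at 1.0 kcal/mol or less apart; structures are not part of the comparison: reactants and products are those optimised at B3LYP-D3(BJ)/def2-SVP for both levels; a reaction energy is, for both members, the difference between the separate, relaxed molecules of the two sides, left-hand side subtracted from right-hand side; the four reaction energies are electronic energies, computed for the gas phase.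

The reaction energies at M06-2X/def2-TZVP are -36.0 kcal/mol (the chloro member) and -38.3 kcal/mol (the trifluoromethyl member): the trifluoromethyl member is lower in reaction energy by 2.3 kcal/mol.

At ωB97M-V/def2-TZVP, -41.0 kcal/mol is computed as the reaction energy of the chloro member, -42.7 kcal/mol as that of the trifluoromethyl member: the trifluoromethyl member is lower in reaction energy by 1.7 kcal/mol.

On paper, the trifluoromethyl member's reaction forwards and the chloro member's backwards add up to an exchange, whose energy is the trifluoromethyl member's reaction energy less the chloro member's.

The step from M06-2X/def2-TZVP to ωB97M-V/def2-TZVP changes the reaction energy of the chloro member by -5.0 kcal/mol and that of the trifluoromethyl member by -4.4 kcal/mol: the difference goes from -2.3 kcal/mol to -1.7 kcal/mol, a change of 0.6 kcal/mol.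

The count for this class covers 550 pairs built from 320 reactions: signs aside, the median is 4.8 kcal/mol for a reaction energy's shift and 0.5 kcal/mol for a difference's change, and 0.8 kcal/mol bounds the change in eight pairs out of ten; of 435 pairs with a lower member at M06-2X/def2-TZVP, that member is still the lower at ωB97M-V/def2-TZVP in 402, the other one in none, and the call is too close in 33; this pair is one of the pairs counted for the class.

On a further pair from this class, no correction is applied: the difference at M06-2X/def2-TZVP is taken over at ωB97M-V/def2-TZVP, and eight times out of ten that misses by 0.8 kcal/mol or less; in 402 of the 435 ranked pairs the lower member stays the same; a difference changes by 0.5 kcal/mol in the median, a reaction energy on its own shifts by 4.8 kcal/mol: at least twice as much; whether either level is right in itself, these counts do not say.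

Held against that rule, this pair's difference changes by 0.6 kcal/mol, within the rule's 0.8 kcal/mol; the trifluoromethyl member stays the lower member, at M06-2X/def2-TZVP and at ωB97M-V/def2-TZVP.

How often such an estimate holds was counted on some computed cases of the class; for further cases it may hold less often.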